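The task is to follow this step along its path, from the two reactants to the ring, and to state how high its barrier is. The reaction as drawn is `CC(=O)Oc1cccc([C:1]#[N+:9][S-:2])c1.Br[C:7]#[CH:3]>>CC(=O)Oc1cccc(-[c:1]2[n:9][s:2][c:7](Br)[cH:3]2)c1`. As drawn, from left to right, this step is a 1,3-dipolar cycloaddition of a nitrile sulfide to an alkyne. The reactant end holds the two molecules as drawn on the left. In `CC(=O)Oc1cccc([C:1]#[N+:9][S-:2])c1`, C1 carries the benzene ring and is triply bonded to N9, N9 carries the formal positive charge, and S2, bonded to N9, carries the formal negative charge. The benzene ring also bears the acetate ester group, in the meta position to C1. In `[CH:3]#[C:7]Br`, C7 bears the bromine and is triply bonded to C3, which bears the hydrogen. C1 and S2 are the two ends of the three-atom unit, and C3 and C7 are the two carbons of the alkyne. The drawing demands two new bonds: C1-C3 forms and S2-C7 forms. C1-N9 and C3-C7 are triple bonds on the left and ring bonds on the right, in a new ring that runs through C1, N9, S2, C7 and C3. The product `CC(=O)Oc1cccc(-[c:1]2[cH:3][c:7](Br)[s:2][n:9]2)c1` carries the bromine on C7 and the hydrogen on C3, with C7 bonded to S2 and C3 bonded to C1.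

Energies come next, and with them a convention: unless something else is named, an energy here is an electronic energy at B3LYP-D3(BJ)/def2-SVP in the gas phase, and a barrier is counted from the complex of the two partners. By bond order is meant the Wiberg bond order in the IAO basis. The atoms to watch are the pairs C1, C3 and S2, C7. In the calculation, at 2% of the stretch of the path in which the bonds change the electronic energy at B3LYP-D3(BJ)/def2-SVP in the gas phase is 12.3 kcal/mol above the complex of the two partners, with C1-C3 at 2.59 Å (bond order 0.06), S2-C7 at 2.97 Å (0.07).

Where does the transition state lie? By the calculation, the transition state comes at 22% of the stretch of the path in which the bonds change. How far have the bond changes come there? Judged by how far the bond changes have come at the transition state, 18% on average (under 40% early, over 60% late), the transition state is early; the per cent of the stretch says where it lies on the way, which is another measure. How high is the barrier? The climb comes out as a barrier of 15.8 kcal/mol in electronic energy above the complex of the two partners at B3LYP-D3(BJ)/def2-SVP in the gas phase. Beside it stands a barrier of 17.7 kcal/mol in electronic energy above the complex of the two partners at ωB97M-V/def2-TZVP//B3LYP-D3(BJ)/def2-SVP in the gas phase. The path has a single stage.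

Turning again to C1-C3 and S2-C7, at 51% of the stretch of the path in which the bonds change the electronic energy at B3LYP-D3(BJ)/def2-SVP in the gas phase is 1.1 kcal/mol below the complex of the two partners, with C1-C3 at 1.90 Å (bond order 0.71), S2-C7 at 2.49 Å (0.60). At 51% of that stretch the path is not yet at its end: the energy there lies 75.2 kcal/mol above the minimum at the product end of the path. The step as a whole shows a reaction energy of -76.3 kcal/mol in electronic energy between the minima at the two ends of the path at B3LYP-D3(BJ)/def2-SVP in the gas phase.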